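`C=C/C(C)=[N:2]\[H].[N:1]#[N:7]`

Four atoms make up the ring in which the bonds change at the saddle point: N2, H2, N7 and N1. The imine `C=C/C(C)=[N:2]\[H]` brings N2 and the hydrogen H2 that it carries; the second molecule, `[N:1]#[N:7]`, brings N1 and N7. The product is `C=C/C(C)=[N:2]/[N:1]=[N:7]\[H]`.

What has to happen inside this ring? N2-N1 forms and N7-H2 forms, while N2-H2 breaks. N1-N7, drawn as a triple bond in the starting molecule, drops to a double bond in the product. The vinyl group and the methyl group on the imine carbon are drawn the same way on both sides of the arrow.

At which level were the structures found? The saddle point and the minima on both sides of it were optimised at B3LYP-D3(BJ)/def2-SVP in the gas phase, and the other levels are single points on those structures. One convention comes ahead of any energy: energies are given in electronic energy at B3LYP-D3(BJ)/def2-SVP in the gas phase, unless something else is named, and a barrier is counted from the separated molecules.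

How does the barrier of this one step differ between these levels? What does the dispersion term contribute? What does a change of both functional and basis set do?

The dispersion term is taken up at the start: at B3LYP-D3(BJ)/def2-SVP, in electronic energy, the D3(BJ) dispersion term lowers the barrier, counted from the separated molecules, by 2.3 kcal/mol.

Next comes the other level. As the single points show, in electronic energy in the gas phase, the change from B3LYP-D3(BJ)/def2-SVP to ωB97M-V/def2-TZVP//B3LYP-D3(BJ)/def2-SVP raises the barrier, counted from the separated molecules, by 11.5 kcal/mol.

How high, then, is the barrier itself at each level? For this ring of N2, H2, N7 and N1, the barrier in electronic energy above the separated molecules in the gas phase, always with the saddle point and the minima on both sides as optimised at B3LYP-D3(BJ)/def2-SVP, comes to 81.9 kcal/mol at B3LYP-D3(BJ)/def2-SVP, 84.3 kcal/mol at B3LYP/def2-SVP and 93.4 kcal/mol at ωB97M-V/def2-TZVP.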